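`C[Si](C)(C)[C:1]1=[CH:6][CH:8]=[CH:9][C@:4]1(C)[CH:7]=O`

C4 is a ring carbon that carries a methyl group and a formyl group, whose carbon is C7. One ring neighbour of C4, C1, bears a trimethylsilyl group. The other neighbour, C9, bears one hydrogen. The reaction as drawn is `C[Si](C)(C)[C:1]1=[CH:6][CH:8]=[CH:9][C@:4]1(C)[CH:7]=O>>C[Si](C)(C)[C:1]1=[C:4](C)[C@@H:9]([CH:7]=O)[CH:8]=[CH:6]1`.

As drawn, from left to right, this step is a [1,5]-sigmatropic shift of an acyl group around a cyclopentadiene ring.

Which bonds change? C7-C9 forms and C7-C4 breaks. C4-C1 rises to a double bond, C8-C6 rises to a double bond, C6-C1 drops to a single bond and C9-C8 drops to a single bond.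

How high should the climb be? The forecaster reasoned that the carbonyl carbon could bridge C4 and C9 through its pi system. It reasoned that this bridged arrangement would lie below that of a plain alkyl migration. The forecaster thought that the methyl group on C4 would help, since it would end up on a new double bond. A barrier beneath that of an alkyl shift was therefore expected.

Which side should lie lower? The forecaster reasoned that the product would lose the quaternary centre and gain more substituted alkenes. It expected the product to be more stable than the reactant.

Now the calculation. The level is ωB97M-V/def2-TZVP//B3LYP-D3(BJ)/def2-SVP in the gas phase, the energies are given in electronic energy and a barrier is counted from the reactant at its lowest located minimum, unless something else is named. The step has a barrier that comes to 15.5 kcal/mol in electronic energy above the reactant at its lowest located minimum at ωB97M-V/def2-TZVP//B3LYP-D3(BJ)/def2-SVP in the gas phase. The blind forecast of 22.0 kcal/mol for the barrier in electronic energy above the reactant at its lowest located minimum at ωB97M-V/def2-TZVP//B3LYP-D3(BJ)/def2-SVP in the gas phase was 6.5 kcal/mol too high.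

What becomes of that number as the kind of energy changes? Adding zero-point energy gives a barrier that comes to 14.4 kcal/mol in electronic energy with zero-point energy above the reactant at its lowest located minimum at ωB97M-V/def2-TZVP//B3LYP-D3(BJ)/def2-SVP in the gas phase. Enthalpy gives a barrier that comes to 14.2 kcal/mol in enthalpy above the reactant at its lowest located minimum at ωB97M-V/def2-TZVP//B3LYP-D3(BJ)/def2-SVP in the gas phase. Free energy gives a barrier that comes to 14.7 kcal/mol in free energy (harmonic, 1 atm) above the reactant at its lowest located minimum at ωB97M-V/def2-TZVP//B3LYP-D3(BJ)/def2-SVP in the gas phase. The treatment of the low modes brings a barrier that comes to 14.6 kcal/mol in free energy (low modes after Grimme, 1 atm) above the reactant at its lowest located minimum at ωB97M-V/def2-TZVP//B3LYP-D3(BJ)/def2-SVP in the gas phase.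

The standard state of a free energy for a dissolved species is the reference concentration assigned to it. On that footing the harmonic treatment gives a barrier that comes to 14.7 kcal/mol in free energy (harmonic, 1 M) above the reactant at its lowest located minimum at ωB97M-V/def2-TZVP//B3LYP-D3(BJ)/def2-SVP in the gas phase. The low-mode treatment gives a barrier that comes to 14.6 kcal/mol in free energy (low modes after Grimme, 1 M) above the reactant at its lowest located minimum at ωB97M-V/def2-TZVP//B3LYP-D3(BJ)/def2-SVP in the gas phase.

Does the number move with the level of theory on fixed geometries? On the geometries optimised at B3LYP-D3(BJ)/def2-SVP, the saddle point's and those of the minima on both sides, the barrier in electronic energy above the reactant at its lowest located minimum in the gas phase comes to 15.0 kcal/mol at B3LYP-D3(BJ)/def2-SVP, 14.8 kcal/mol at B3LYP-D3(BJ)/6-31G(d), 14.3 kcal/mol at M06-2X/6-311+G(d,p), 14.9 kcal/mol at ωB97X-D/def2-TZVP and 15.5 kcal/mol at ωB97M-V/def2-TZVP. With B3LYP-D3(BJ)/def2-SVP as the reference, B3LYP-D3(BJ)/6-31G(d)//B3LYP-D3(BJ)/def2-SVP moves the barrier, counted from the reactant at its lowest located minimum, by no more than 0.2 kcal/mol, in electronic energy in the gas phase: the two values count as about the same. With B3LYP-D3(BJ)/def2-SVP as the reference, M06-2X/6-311+G(d,p)//B3LYP-D3(BJ)/def2-SVP moves the barrier, counted from the reactant at its lowest located minimum, by no more than 0.7 kcal/mol, in electronic energy in the gas phase: the two values count as about the same. With B3LYP-D3(BJ)/def2-SVP as the reference, ωB97X-D/def2-TZVP//B3LYP-D3(BJ)/def2-SVP moves the barrier, counted from the reactant at its lowest located minimum, by no more than 0.1 kcal/mol, in electronic energy in the gas phase: the two values count as about the same.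

Where does the step lead? The path ends with a 1.7 kcal/mol reaction energy in electronic energy between the minima at the two ends of the path at ωB97M-V/def2-TZVP//B3LYP-D3(BJ)/def2-SVP in the gas phase. The calculation also has a 1.7 kcal/mol reaction energy in electronic energy between the reactant and the product, each at its lowest located minimum at ωB97M-V/def2-TZVP//B3LYP-D3(BJ)/def2-SVP in the gas phase. The geometries' own method yields a 1.9 kcal/mol reaction energy in electronic energy between the minima at the two ends of the path at B3LYP-D3(BJ)/def2-SVP in the gas phase. The blind forecast of -4.0 kcal/mol for the reaction energy in electronic energy between the reactant and the product, each at its lowest located minimum at ωB97M-V/def2-TZVP//B3LYP-D3(BJ)/def2-SVP in the gas phase was 5.7 kcal/mol too low.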